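`O=c1o[cH:6][c:3](C(F)(F)F)[cH:7][cH:9]1.COB(OC)[C:2]#[CH:8]>>COB(OC)[C:2]1=[CH:8][C@@H:6]2OC(=O)[C@H:9]1[CH:7]=[C:3]2C(F)(F)F`

`O=c1o[cH:6][c:3](C(F)(F)F)[cH:7][cH:9]1.CC(C)(C)[C:2]#[CH:8]>>CC(C)(C)[C:2]1=[CH:8][C@H:6]2OC(=O)[C@@H:9]1[CH:7]=[C:3]2C(F)(F)F`

The two reactions drawn here belong to one class: read from left to right, each is a Diels-Alder reaction of a 2-pyrone with an alkyne.

Single change between the two: the group on C2 of the alkyne, a dimethoxyboryl group in the dimethoxyboryl member and a tert-butyl group in the tert-butyl member. In the dimethoxyboryl member boron is the atom bonded to C2; in the tert-butyl member it's a quaternary carbon. C2 gains the new bond C9-C2, so the changed group sits directly on an atom that gains a bond. Everything else is shared.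

The partner in both is one pyrone: a six-membered ring with one ring oxygen and a ring carbonyl group. C6 is the ring carbon bonded to the ring oxygen, C9 the ring carbon bonded to the carbonyl carbon. The diene runs C6, C3, C7, C9, and a trifluoromethyl group stands on C3. The alkyne is terminal: C8 carries a hydrogen.

Two bonds form in each reaction, C9-C2 and C6-C8. No bond breaks as drawn. C7-C3 rises to a double bond, C9-C7 and C3-C6 drop to single bonds, and the triple bond C2-C8 becomes a double bond.

The products are bridged bicyclic lactones. C6 and C9 are the bridgeheads, linked through C7 and C3, through C8 and C2, and through the ring oxygen and the carbonyl carbon. The varied group stays on C2, now an alkene carbon.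

One set of geometries, from B3LYP-D3(BJ)/def2-SVP, serves both levels; the numbers compared are electronic energies in the gas phase; a gap is called only where it is larger than 1.0 kcal/mol; the zero of both barriers is the separated molecules.

For the dimethoxyboryl member the barrier at M06-2X/def2-TZVP is 19.9 kcal/mol, for the tert-butyl member it is 22.8 kcal/mol: the dimethoxyboryl member has the lower barrier, by 2.9 kcal/mol.

The barriers at ωB97M-V/def2-TZVP are 19.1 kcal/mol for the dimethoxyboryl member and 22.2 kcal/mol for the tert-butyl member; between the two lies a gap of 3.1 kcal/mol, the dimethoxyboryl member being the lower.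

Going from M06-2X/def2-TZVP to ωB97M-V/def2-TZVP, the barrier of the dimethoxyboryl member moves by -0.8 kcal/mol, that of the tert-butyl member by -0.6 kcal/mol; taken as the tert-butyl member's barrier less the dimethoxyboryl member's, the gap is +2.9 kcal/mol at M06-2X/def2-TZVP and +3.1 kcal/mol at ωB97M-V/def2-TZVP, a move of 0.2 kcal/mol.

Across 533 counted pairs of 315 reactions in this class, a barrier's move has a median size of 0.5 kcal/mol, a gap's move one of 0.3 kcal/mol, and eight of ten gaps move by no more than 0.6 kcal/mol; 319 of the pairs have a gap that is called at M06-2X/def2-TZVP: at ωB97M-V/def2-TZVP the order is kept in 273 of these, turned round in none and too close to call in 46; this pair is among those counted.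

As for a further pair of this class, the gap at M06-2X/def2-TZVP carries over to ωB97M-V/def2-TZVP as it is, within 0.6 kcal/mol in eight cases of ten; against a gap's 0.3 kcal/mol, a barrier's own median move is 0.5 kcal/mol: more, but not twice as much; how true either level is lies outside these numbers.

The gap of this pair moves by 0.2 kcal/mol, which lies within the 0.6 kcal/mol that covers eight cases of ten; and the order stands: the lower barrier is the dimethoxyboryl member's at M06-2X/def2-TZVP and at ωB97M-V/def2-TZVP.

How often such an estimate holds was counted on some computed cases of the class; for further cases it may hold less often.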